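What is the barrier of the step below, and how does its number depend on the kind of energy and on the starting point of the count?

The reaction as drawn is `CO/[CH:7]=[CH:6]/[CH:4]=[CH2:8].C/[N:2]=[CH:5]/C1CC1>>CO[C@H:7]1[CH:6]=[CH:4][CH2:8][C@@H:5](C2CC2)[N:2]1C`. A methoxy group sits on C7, at one end of the four-carbon chain C7, C6, C4, C8, and C8 is a bare methylene end. In the other partner, N2 carries a methyl group, and C5 carries a cyclopropyl group and one hydrogen. As drawn, from left to right, this step is a hetero-Diels-Alder reaction of a diene with a heterodienophile. The new bonds C8-C5 and C7-N2 close a six-membered ring in the product. C4-C6 rises to a double bond, and C8-C4, C6-C7 and C5-N2 each drop to a single bond.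

From the structures one would expect the methoxy group on C7 to raise the highest filled orbital of the diene. The forecaster reasoned that the methyl on N2 and the cyclopropyl on C5 would do little to lower the empty orbital of the heterodienophile. The forecaster concluded that the orbital gap would stay moderate, and it expected the transition state to lie clearly above the separated molecules. The forecaster argued that trading pi bonds for two new sigma bonds should release energy, and it expected a clearly downhill step. It reasoned that the new carbon-nitrogen sigma bond would be weaker than a carbon-carbon one, and it expected a smaller release than an all-carbon ring would give.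

For the energies, what follows is electronic energy at ωB97M-V/def2-TZVP on geometries from B3LYP-D3(BJ)/def2-SVP in the gas phase, with each barrier counted from the separated molecules, wherever nothing else is named. The calculation gives the saddle point a 25.5 kcal/mol barrier in electronic energy above the separated molecules at ωB97M-V/def2-TZVP//B3LYP-D3(BJ)/def2-SVP in the gas phase. On the height of this saddle point, the blind forecast of 26.0 kcal/mol for the barrier in electronic energy above the separated molecules at ωB97M-V/def2-TZVP//B3LYP-D3(BJ)/def2-SVP in the gas phase proved 0.5 kcal/mol too high, which counts as a hit.

Zero-point energy is the energy of vibration that a molecule retains even in its lowest vibrational state. With that term included, the saddle point stands at a 27.2 kcal/mol barrier in electronic energy with zero-point energy above the separated molecules at ωB97M-V/def2-TZVP//B3LYP-D3(BJ)/def2-SVP in the gas phase. Enthalpy gives a 26.3 kcal/mol barrier in enthalpy above the separated molecules at ωB97M-V/def2-TZVP//B3LYP-D3(BJ)/def2-SVP in the gas phase. Free energy brings a 41.0 kcal/mol barrier in free energy (harmonic, 1 atm) above the separated molecules at ωB97M-V/def2-TZVP//B3LYP-D3(BJ)/def2-SVP in the gas phase. The treatment of low modes gives a 41.5 kcal/mol barrier in free energy (low modes after Grimme, 1 atm) above the separated molecules at ωB97M-V/def2-TZVP//B3LYP-D3(BJ)/def2-SVP in the gas phase. A change of standard state gives a 39.1 kcal/mol barrier in free energy (harmonic, 1 M) above the separated molecules at ωB97M-V/def2-TZVP//B3LYP-D3(BJ)/def2-SVP in the gas phase, and with both changes comes a 39.6 kcal/mol barrier in free energy (low modes after Grimme, 1 M) above the separated molecules at ωB97M-V/def2-TZVP//B3LYP-D3(BJ)/def2-SVP in the gas phase.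

The count can also start from the complex that the two partners form at the reactant end of the path. From there the saddle point stands at a 28.6 kcal/mol barrier in electronic energy above the complex of the two partners at ωB97M-V/def2-TZVP//B3LYP-D3(BJ)/def2-SVP in the gas phase. Enthalpy from that start gives a 27.9 kcal/mol barrier in enthalpy above the complex of the two partners at ωB97M-V/def2-TZVP//B3LYP-D3(BJ)/def2-SVP in the gas phase. Free energy from that start gives a 33.0 kcal/mol barrier in free energy (harmonic, 1 atm) above the complex of the two partners at ωB97M-V/def2-TZVP//B3LYP-D3(BJ)/def2-SVP in the gas phase.

The step ends in the ring. The path has a reaction energy of -24.8 kcal/mol in electronic energy between the minima at the two ends of the path at ωB97M-V/def2-TZVP//B3LYP-D3(BJ)/def2-SVP in the gas phase. The geometry level gives a reaction energy of -22.5 kcal/mol in electronic energy between the minima at the two ends of the path at B3LYP-D3(BJ)/def2-SVP in the gas phase. The step has a reaction energy of -31.0 kcal/mol in electronic energy between the separate, relaxed molecules of the two sides at ωB97M-V/def2-TZVP//B3LYP-D3(BJ)/def2-SVP in the gas phase. The blind forecast of -25.0 kcal/mol for the reaction energy in electronic energy between the separate, relaxed molecules of the two sides at ωB97M-V/def2-TZVP//B3LYP-D3(BJ)/def2-SVP in the gas phase proved 6.0 kcal/mol too high.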